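How high is the barrier to turning the amide in this molecule? Here is the drawing: `[c:1]1([n:6]n[nH]n1)[NH:8][C:7]([c:2]1[cH:3]c(cc(c1O)C(=O)CC)C)=[O:4]`. The bond to watch is C7-N8, which joins the carbonyl carbon C7 to N8, and N8 carries H8 and the tetrazole carbon C1. What happens here is a turn about the bond from carbon to nitrogen of an N-aryl amide. On the other side of the carbonyl, C7 is bonded to C2 of a benzene ring, and that ring carries a hydroxyl group beside C2, a propanoyl group and a methyl group. The origin of the structures and energies is OrbMol v2, a neural network potential.

The forecaster, given the kind of step, the drawing and a short note on the start and no number, reasoned that the phenol hydroxyl donated a hydrogen bond to O4, holding the benzene ring in the carbonyl plane and strengthening the double-bond character of C7-N8, which pushed the barrier up. Against this, the forecaster judged, the electron-poor tetrazole pulled the lone pair of N8 into its own ring and kept that conjugation at the saddle, leaving the barrier somewhat below that of an ordinary secondary amide, with the hydrogen bond to O4 mostly surviving. For the end form, the forecaster pictured the tetrazole pushed against the benzene ring near the hydrogen on C3, forcing a twist that strained the hydrogen bond and cost conjugation. The forecaster also weighed a penalty in the start, where a ring nitrogen such as N6 faced O4 and repelled it, and took the relief of that repulsion as a partial offset, which still left the end somewhat above the start. At the saddle, the forecaster reasoned, the lone pair left the carbonyl and N8 began to pyramidalise, stretching C7-N8.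

The scale is gas-phase electronic energy, from the starting minimum, except where stated. The calculation gives a climb of 10.1 kcal/mol in electronic energy to the saddle point. The barrier belongs to a single initial conformer. The forecast of 14.0 kcal/mol for the barrier in electronic energy turned out 3.9 kcal/mol too high. Thermal terms turn this into a free energy barrier of 10.4 kcal/mol at 298 K and one atmosphere (low modes after Grimme). Counted from the start, the final form is 2.0 kcal/mol higher in electronic energy; in free energy at 298 K, end minus start is 2.0 kcal/mol. The guess of 3.5 kcal/mol for end minus start in electronic energy was 1.5 kcal/mol too high. That leaves a barrier of 8.1 kcal/mol in electronic energy for the way back.

Now the shape, starting with the groups on N8. C1 and H8 trade places: C1 is on the side of O4 in the starting form, H8 in the final form. The torsion O4-C7-N8-H8 goes from about 165° through 68° at the top of the barrier to about 10°, and the dihedral angle O4-C7-N8-C1 is about 0° in the starting form, -60° at the top of the barrier and about -150° in the final form. At the top of the barrier both groups on N8 lean toward O4, one on each face of the carbonyl plane. In the starting form C7-N8 is 1.37 Å, at the top of the barrier 1.45 Å, in the final form 1.38 Å. For the axis at the saddle point the guess, 1.45 Å, equals what was computed. The sum of the three bond angles at N8 moves from 358° through about 340° at the top of the barrier to 356°. The neighbouring bonds join in as well. A turn about C2-C7 comes with the motion: the twist about C2-C7 (zero when flat) moves from about 15° through about 0° at the top of the barrier to about 25°. A turn about N8-C1 comes with the motion: the twist about N8-C1 (zero when flat) reads about 35° at the top of the barrier, against about 20° in the starting form and about 25° in the final form. Only one of the two ways over the top was computed. A last note for your file on where these numbers stand. OrbMol v2 was built to copy ωB97M-V/def2-TZVPD.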